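Start with the groups on the reacting atoms in this drawing: `C/[N:6]=[CH:5]/[CH-:3][N+:9]#[C:2]c1cccc(C(F)(F)F)c1>>C[n:6]1[cH:5][cH:3][n:9][c:2]1-c1cccc(C(F)(F)F)c1`. C2 carries a benzene ring with its trifluoromethyl group and is triple-bonded to N9, which bears the formal plus charge. C3 bears the formal minus charge and links N9 to C5. C5 is double-bonded to N6, and N6 carries a methyl group. The chain therefore runs from C2 through N9, C3 and C5 to N6, and its two ends are the atoms that join. The new bond is C2-N6. In the same step, C3-C5 rises to a double bond, C2-N9 drops to a double bond and C5-N6 drops to a single bond. The product `Cn1ccnc1-c1cccc(C(F)(F)F)c1` holds a five-membered ring.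

As drawn, from left to right, this step is a ring closure of a C-imidoyl nitrile ylide to an imidazole.

How high is the barrier to this closure? How far does that number move with the kind of energy quoted, and from which point is it counted?

For the energies, here the level is ωB97M-V/def2-TZVP//B3LYP-D3(BJ)/def2-SVP in the gas phase, energies are told in electronic energy and a barrier is measured from the reactant at its lowest located minimum, save where something else is named. In the calculation, the ring closure costs a barrier of 2.6 kcal/mol at ωB97M-V/def2-TZVP//B3LYP-D3(BJ)/def2-SVP in the gas phase, in electronic energy, above the reactant at its lowest located minimum.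

Zero-point energy is the energy of vibration that a molecule keeps even in its lowest state. With that term included, the saddle point stands at a barrier of 2.2 kcal/mol at ωB97M-V/def2-TZVP//B3LYP-D3(BJ)/def2-SVP in the gas phase, in electronic energy with zero-point energy, above the reactant at its lowest located minimum. Enthalpy comes next, with a barrier of 1.8 kcal/mol at ωB97M-V/def2-TZVP//B3LYP-D3(BJ)/def2-SVP in the gas phase, in enthalpy, above the reactant at its lowest located minimum. Free energy in the harmonic treatment brings a barrier of 2.3 kcal/mol at ωB97M-V/def2-TZVP//B3LYP-D3(BJ)/def2-SVP in the gas phase, in free energy (harmonic, 1 atm), above the reactant at its lowest located minimum. Treating the low modes after Grimme gives a barrier of 2.4 kcal/mol at ωB97M-V/def2-TZVP//B3LYP-D3(BJ)/def2-SVP in the gas phase, in free energy (low modes after Grimme, 1 atm), above the reactant at its lowest located minimum.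

The standard state is the remaining choice. The harmonic figure for the other standard state is a barrier of 2.3 kcal/mol at ωB97M-V/def2-TZVP//B3LYP-D3(BJ)/def2-SVP in the gas phase, in free energy (harmonic, 1 M), above the reactant at its lowest located minimum. Its partner with the Grimme treatment is a barrier of 2.4 kcal/mol at ωB97M-V/def2-TZVP//B3LYP-D3(BJ)/def2-SVP in the gas phase, in free energy (low modes after Grimme, 1 M), above the reactant at its lowest located minimum.

Where does the count begin? The path has a second starting point of its own, and from it the calculation returns a barrier of 2.6 kcal/mol at ωB97M-V/def2-TZVP//B3LYP-D3(BJ)/def2-SVP in the gas phase, in electronic energy, above the minimum at the reactant end of the path.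

Where does the step lead? The step carries a -66.8 kcal/mol reaction energy at ωB97M-V/def2-TZVP//B3LYP-D3(BJ)/def2-SVP in the gas phase, in electronic energy, between the minima at the two ends of the path. It also shows a -59.1 kcal/mol reaction energy at B3LYP-D3(BJ)/def2-SVP in the gas phase, in electronic energy, between the minima at the two ends of the path.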